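Across `CC(=O)[CH:8]=[N+:7]=[N-:6].CC[CH:4]=[S:1]>>CC[C@@H:4]1[N:6]=[N:7][C@@H:8](C(C)=O)[S:1]1`, C8-S1 and N6-C4 form, while C8-N7 and S1-C4 each drop to a single bond. The step drawn here, read from left to right, is a 1,3-dipolar cycloaddition of a diazo compound to a thiocarbonyl group. The left side holds two neutral molecules. The first, `CC(=O)[CH:8]=[N+:7]=[N-:6]`, is diazoacetone: C8 carries one hydrogen and an acetyl group and is double-bonded to N7, which bears a formal positive charge and is double-bonded in turn to the terminal atom N6, which bears a formal negative charge. The second, `CC[CH:4]=[S:1]`, is propanethial, a thioaldehyde in which C4 carries one hydrogen and an ethyl group and is double-bonded to S1. The right side holds a single molecule, `CC[C@@H:4]1[N:6]=[N:7][C@@H:8](C(C)=O)[S:1]1`, a five-membered ring of one sulfur, two nitrogen and two carbon atoms, with no formal charges. In this ring, S1 bridges the two carbons C4 and C8, and the two nitrogens link the same carbons on the other side. C4 and C8 each have three neighbours on the left side and four on the right. Both are stereocentres in the product, and the drawing fixes the configuration at each. The geometries come from B3LYP-D3(BJ)/def2-SVP and stay the same at both levels; all energies are electronic energies in the gas phase; each reaction energy is taken between the separate, relaxed molecules of the two sides. This step's reaction energy reads -25.3 kcal/mol at B3LYP-D3(BJ)/def2-SVP and -29.5 kcal/mol at ωB97M-V/def2-TZVP: a shift of -4.2 kcal/mol. Over 71 counted steps of this class, shifts run from -6.2 kcal/mol to -4.2 kcal/mol in eight cases of ten, with a median of -5.2 kcal/mol; this step is among those counted and lies at the upper end of that span. Given a further step of the class, the estimate of the reaction energy at ωB97M-V/def2-TZVP is the value at B3LYP-D3(BJ)/def2-SVP less 5.2 kcal/mol; 1.0 kcal/mol is the margin, that span's farthest reach from its median; the margin is on the shift between the two levels alone, not on how accurate either level is. This step by the rule: -25.3 kcal/mol less 5.2 kcal/mol comes to -30.5 kcal/mol; the value computed at ωB97M-V/def2-TZVP is -29.5 kcal/mol; the difference, 1.0 kcal/mol, is inside the margin.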